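Student: What does this nitrile oxide do to this unsaturated aldehyde, and how high is the barrier for it?

Tutor: Let us take the reaction as drawn, `Cl[C:5]#[N+:2][O-:7].O=C/[CH:9]=[CH:3]/c1ccco1>>O=C[C@H:9]1[O:7][N:2]=[C:5](Cl)[C@@H:3]1c1ccco1`, and look at the groups before anything else. On the left stands a short chain of three atoms, C5, N2 and O7. C5 carries a chlorine and is joined to N2 by a triple bond. N2 bears a formal positive charge and O7, at the other end, a formal negative charge. That partner has no hydrogen at all.

The aldehyde partner has a double bond between C9 and C3, drawn trans. C9 carries the aldehyde group, so its neighbour is the carbonyl carbon with its own oxygen. C3 carries a furan ring, so its neighbour is a ring carbon of the furan. Each of these two carbons also bears one hydrogen.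

Now look to the right of the arrow and see which end has met which. O7 is bonded to C9, so the oxygen of the nitrile oxide ends up on the carbon with the aldehyde group. C5 is bonded to C3, so the carbon with the chlorine ends up next to the carbon with the furan ring. Two bonds form, and the drawn product holds a ring of five atoms, running C9, O7, N2, C5, C3 and back to C9. The chlorine, the aldehyde group and the furan ring stay where they were, on C5, C9 and C3. The next question is the height of the barrier on the way to this ring.

Each number in a solvent rests on single points at the gas-phase geometries, in electronic energy at B3LYP-D3(BJ)/def2-SVP, and is set against the gas phase; the barrier is counted from the complex of the two partners; up to 0.5 kcal/mol counts as about the same. At the saddle point the reacting atoms form a ring of five atoms, and the aldehyde's carbonyl group is s-cis to the reacting C3-C9 double bond. For this step the calculation gives a barrier of 9.9 kcal/mol in the gas phase. The conductor-like model raises the barrier by 1.1 kcal/mol in acetonitrile and raises it by 0.6 kcal/mol in toluene. SMD raises the barrier by 0.8 kcal/mol in acetonitrile and raises it by 0.7 kcal/mol in toluene. The conductor-like model and SMD lie within 0.5 kcal/mol of each other in the barrier, for each solvent. Charges are IAO charges. The labelled atoms are C5, N2 and O7 of the nitrile oxide and C9 and C3 of the aldehyde, and at them C5-C3 and O7-C9 form, C5-N2 goes from a triple to a double bond and C3-C9 drops to a single bond. At the transition state the labelled atoms bear 0.26 e less charge, signs aside, than at the reactant end of the path. Of every 100 steps computed alike whose labelled atoms bear over 0.10 e less charge, signs aside, at the transition state, acetonitrile in the conductor-like model lowers the barrier in 30, leaves it about the same in 35 and raises it in 35: this step is one of the 35 with the higher barrier; in SMD acetonitrile raises this step's barrier.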